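Reading the groups off `O=[C:3]([CH:2]=[N+:6]=[N-:9])[CH2:8]CC(F)(F)F>>[N:9]#[N:6].O=[C:3]=[CH:2][CH2:8]CC(F)(F)F`: on the left, C2 carries the diazo group, with a formal positive charge on N6 and a formal negative charge on N9, plus one hydrogen and the carbonyl carbon C3. C3 holds its oxygen and the methylene carbon C8, and from C8 the chain runs through another methylene carbon to a trifluoromethyl group. The step drawn here, read from left to right, is a Wolff rearrangement. The reactant is a single molecule, a diazo ketone. On the right stand two molecules: dinitrogen, made of N6 and N9, and a ketene built on C3 and C2. The new bond is C8-C2: C8 passes from C3 to C2, and C8-C3 is lost. C2-N6 breaks, and N6 leaves with N9. C3-C2 rises to a double bond. N6-N9, drawn double on the left, is triple on the right, where neither nitrogen carries a formal charge. In the ketene, C3 has two neighbours, the oxygen and C2, and C2 holds its hydrogen and C8, the methylene end of the chain.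

A reaction energy is the difference between the separate, relaxed molecules of the two sides; only the level of the energy changes: the geometries are those of B3LYP-D3(BJ)/def2-SVP; electronic energies in the gas phase are used throughout. For this step the calculation gives a reaction energy of -20.7 kcal/mol at B3LYP-D3(BJ)/def2-SVP and of -26.4 kcal/mol at B3LYP-D3(BJ)/def2-TZVP, a shift of -5.7 kcal/mol. Among the 110 steps counted for this class, the same change of level shifts the reaction energy by -5.9 kcal/mol in the median, by -6.4 kcal/mol to -5.3 kcal/mol in eight of ten; this step, one of those counted, lies inside that span. For a further step of this class, take 5.9 kcal/mol off the value at B3LYP-D3(BJ)/def2-SVP, and the result estimates its reaction energy at B3LYP-D3(BJ)/def2-TZVP, give or take 0.6 kcal/mol, as far as that span reaches from the median; such a margin covers the move from one level to the other and says nothing of the error left at the second. Worked on this step, -20.7 kcal/mol less 5.9 kcal/mol makes -26.6 kcal/mol, where B3LYP-D3(BJ)/def2-TZVP gives -26.4 kcal/mol, a gap of 0.2 kcal/mol, inside the margin.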